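At the reactant end two molecules lie side by side with every bond as drawn. One is the azide `C[N:8]=[N+:7]=[N-:4]`, a chain of three nitrogen atoms in which N8 carries a methyl group, N7 sits in the middle with a formal positive charge, and N4 is the terminal atom with a formal negative charge. The other is the alkene `COC(=O)[C:5](OC(C)=O)=[CH2:2]`, in which C2 is an unsubstituted methylene end and C5 carries both a methyl ester group and an acetoxy group.

The product is `COC(=O)[C@@:5]1(OC(C)=O)[N:4]=[N:7][N:8](C)[CH2:2]1`, a ring of five atoms made of the three nitrogens and the two alkene carbons. Reading the two sides against each other gives the list of changes. N8-C2 forms and N4-C5 forms. C2-C5 drops to a single bond, and so does N7-N8. The link between N7 and N4 is drawn as a double bond on both sides.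

Three questions are open. Where do the atoms stand, and what has been paid in energy, at the start of the stretch in which the bonds change? Where on that stretch does the transition state lie, and how high is it? How does each of the two new bonds come along, and does the path pause anywhere between them?

Two conventions are needed for the answers. For the energies, unless something else is named, an energy here is an electronic energy at B3LYP-D3(BJ)/def2-SVP in the gas phase, and a barrier is counted from the complex of the two partners. For the bonds, the bond orders are of Wiberg's kind, in the IAO basis and the charges are IAO charges.

The place to look at the start is the pair of gaps between the ends of the azide and the two alkene carbons. 3% into the stretch of the path in which the bonds change, the electronic energy at B3LYP-D3(BJ)/def2-SVP in the gas phase stands at 7.9 kcal/mol above the complex of the two partners; N8-C2 is 2.47 Å long (bond order 0.07), N4-C5 is 2.69 Å long (0.04).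

Next comes the top of the path, and with it the question of its place. In the calculation, the transition state comes at 43% of the stretch of the path in which the bonds change. As a verdict on that place, judged by how far the bond changes have come, the transition state is early. The geometry there has the carbonyl group of the methyl ester s-cis to the reacting C2-C5 double bond.

How high is this top? The optimised structures give a barrier of 18.0 kcal/mol in electronic energy above the complex of the two partners at B3LYP-D3(BJ)/def2-SVP in the gas phase. A single-point energy on the same geometries gives a barrier of 21.4 kcal/mol in electronic energy above the complex of the two partners at ωB97M-V/def2-TZVP//B3LYP-D3(BJ)/def2-SVP in the gas phase.

Now the two new bonds, each taken by itself. On the methylene side, N8-C2 reaches half of its change at 47% of the stretch of the path in which the bonds change. On the side of the substituted carbon, N4-C5 reaches half of its change at 61% of that stretch.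

Is there any resting place between reactant and ring? On this the computed profile is plain: the path runs in one stage.

What remains is the product end, where the ring is to be inspected at the same two contacts as at the start, now as bonds of the ring. 96% into the stretch of the path in which the bonds change, the electronic energy at B3LYP-D3(BJ)/def2-SVP in the gas phase stands at 12.3 kcal/mol below the complex of the two partners; N8-C2 is 1.49 Å long (bond order 0.95), N4-C5 is 1.67 Å long (0.84).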